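`COC(=O)[C@]1(NC(C)=O)C[C@H:6]2[C:4](=O)[O:2][C@@H:1]1[CH:8]=[CH:9]2`

The bonds to be made and broken lie among C1, O2, C4, C6, C8 and C9 in this reaction: `COC(=O)[C@]1(NC(C)=O)C[C@H:6]2[C:4](=O)[O:2][C@@H:1]1[CH:8]=[CH:9]2>>O=[C:4]=[O:2].COC(=O)[C@]1(NC(C)=O)C[CH:6]=[CH:9][CH:8]=[CH:1]1`. As drawn, from left to right, this step is a retro-Diels-Alder loss of carbon dioxide from the bicyclic adduct of a 2-pyrone and an alkene. The reactant is a bicyclic lactone with C1 and C6 as its bridgeheads. Three two-atom bridges join them: O2 and C4, where C4 also carries a carbonyl oxygen; C8 and C9, doubly bonded to each other; and a quaternary carbon with a methylene group. These bridges close three six-membered rings. C1 bears O2, C8, the quaternary carbon and one hydrogen. C6 bears C4, C9, the methylene carbon and one hydrogen. C8 and C9 each bear one hydrogen. The quaternary carbon is bonded directly to C1 and carries the methyl ester group and the acetylamino group, and neither group has a bond that changes. Two bonds break: C6-C4 and C1-O2. No bond forms between atoms that are separate in the reactant. O2-C4 rises to a double bond, and with the carbonyl oxygen on C4 this unit departs as carbon dioxide. C6-C9 rises to a double bond, C8-C1 rises to a double bond, and C9-C8 drops to a single bond. The other product is a ring of six carbons, and what is new in it is its pair of double bonds. C1 now bears no oxygen, C6 bears no carbonyl carbon, and each keeps its one hydrogen. The quaternary carbon keeps both of its groups and is the one stereocentre remaining of the three drawn in the reactant. Counted from the reactant at its lowest located minimum; in this class one molecule passes through the saddle point; all at B3LYP-D3(BJ)/def2-SVP, geometries and harmonic frequencies too, as an ideal gas at 298.15 K and 1 atm. A Gibbs free energy of activation adds to the electronic barrier the changes in zero-point energy, thermal enthalpy and, times minus the temperature, entropy. The barrier goes from 29.9 kcal/mol in electronic energy to 27.2 kcal/mol in free energy: by -2.7 kcal/mol. By itself the entropy term is -0.6 kcal/mol: on one molecule's way to the saddle point, translation and nearly all rotation stay as they were. 59 reactions counted for the class: a median correction of -3.1 kcal/mol, four in five between -3.6 kcal/mol and -2.7 kcal/mol; here it lies at the upper end of that range. A margin of 0.5 kcal/mol around the electronic barrier less 3.1 kcal/mol took in at least four in five of these reactions: keep it for a further reaction. Here: 26.8 kcal/mol with the median correction, 27.2 kcal/mol by the calculation: 0.4 kcal/mol apart, inside the margin. With the geometries unchanged, a better level, ωB97M-V/def2-TZVP, gives this step an electronic barrier of 37.8 kcal/mol.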